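`CCOC(=O)C(C)(C)[c:4]1[n:6][s:2][c:3](=O)[o:7]1`

A: On C4 sits a quaternary carbon with two methyl groups and an ethyl ester group. C4 is bonded to N6 and O7 in a five-membered ring. N6 is bonded to S2, S2 is bonded to C3, and C3 carries an exocyclic carbonyl oxygen and is bonded to O7.

B: And the step as drawn?

A: Here it is: `CCOC(=O)C(C)(C)[c:4]1[n:6][s:2][c:3](=O)[o:7]1>>CCOC(=O)C(C)(C)[C:4]#[N+:6][S-:2].O=[C:3]=[O:7]`. As drawn, from left to right, this step is a loss of carbon dioxide from a 1,3,4-oxathiazol-2-one to a nitrile sulfide.

B: Which bonds go, and which are strengthened?

A: C4-O7 and S2-C3 break, and the ring opens into two fragments. C4-N6 rises to a triple bond as drawn, and C3-O7 rises to a double bond in carbon dioxide.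

B: What would a forecaster expect from the structures alone?

A: The forecaster reasoned that the group on C4 would do little to the developing triple bond. It concluded that the ring's own electronics would set the barrier. It reasoned that the nitrile sulfide would have high energy, so the products should lie above the reactant. The transition state should then be late and should resemble the products. The forecaster expected one concerted stage, with both cleavages coupled through a cyclic electron shift. S2-C3 should stretch first, since the forecaster judged it the longer and weaker bond. C4-O7 should follow as the triple bond develops.

B: Then on to the calculation. What do its energies and bond orders mean?

A: For the energies, unless something else is named, an energy here is an electronic energy at B3LYP-D3(BJ)/def2-SVP in the gas phase, and a barrier is counted from the minimum at the reactant end of the path. The bond orders are of Wiberg's kind, in the IAO basis.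

B: Where does the transition state lie?

A: The transition state comes at 47% of the stretch of the path in which the bonds change.

B: How high is it?

A: The climb comes out as a 39.4 kcal/mol barrier in electronic energy above the minimum at the reactant end of the path at ωB97M-V/def2-TZVP//B3LYP-D3(BJ)/def2-SVP in the gas phase. Beside it stands a 32.6 kcal/mol barrier in electronic energy above the minimum at the reactant end of the path at B3LYP-D3(BJ)/def2-SVP in the gas phase. The blind forecast of 32.0 kcal/mol for the barrier in electronic energy above the minimum at the reactant end of the path at B3LYP-D3(BJ)/def2-SVP in the gas phase was 0.6 kcal/mol too low, which counts as a hit.

B: How far have the two breaking bonds gone at that saddle point?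

A: The blind forecast that the transition state would be late holds: the two breaking bonds have made 62% of their change in bond order at the transition state, on average: by that measure (under 40% early, over 60% late) it is late; where it lies on the way, in per cent of the stretch, is another measure.

B: Take C4-O7 and S2-C3 next.

A: 51% into the stretch of the path in which the bonds change, the electronic energy at B3LYP-D3(BJ)/def2-SVP in the gas phase stands at 32.5 kcal/mol above the minimum at the reactant end of the path; C4-O7 is 2.11 Å long (bond order 0.21), S2-C3 is 2.21 Å long (0.50).

B: Do the two bonds change together or one after the other?

A: The blind forecast that S2-C3 would change before C4-O7 along the path does not hold: along the path S2-C3 lags behind C4-O7. C4-O7 reaches half of its change at 30% of the stretch of the path in which the bonds change, and S2-C3 reaches half of its change at 49% of that stretch.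

B: In how many stages does the change run?

A: The blind forecast that the path would run in one stage holds: along the path the bonds change in one stage.

B: Now S2-C3 and C4-O7 once more.

A: 96% into the stretch of the path in which the bonds change, the electronic energy at B3LYP-D3(BJ)/def2-SVP in the gas phase stands at 19.3 kcal/mol above the minimum at the reactant end of the path; C4-O7 is 2.51 Å long (bond order 0.02), S2-C3 is 2.69 Å long (0.12). At 96% of that stretch the path is not yet at its end: the energy there lies 9.0 kcal/mol above the minimum at the product end of the path. The calculation gives a reaction energy of 10.3 kcal/mol in electronic energy between the minima at the two ends of the path at B3LYP-D3(BJ)/def2-SVP in the gas phase.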